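What could the forecaster see? It could see the drawn structures and the list of bonds that change, and it could see no number of the calculation. The reaction as drawn is `[C@@]1(C)(CC([C@@H]2[C@]1([C@H]([CH:10]=[O:6])[C@@H](C)C[C@H]2O)O)(C)C)C(=O)OC.[N:1]1([C@@H](CCC1)[C:8]([OH:7])=O)[C:11]1=[CH:2]CCCC1>>[C:11]1(/CCCC[C@@H:2]1[C@H:10]([OH:6])[C@@H]1[C@H](C[C@@H](O)[C@H]2[C@@]1([C@@](C)(CC2(C)C)C(OC)=O)O)C)=[N+:1]1/CCC[C@H]1[C:8]([O-:7])=O`. What happens here is an addition of a proline enamine to an aldehyde.

What do the drawings themselves fix? The substrate is a five-membered ring fused to a six-membered ring, and it carries a methyl ester and two hydroxyl groups. Its aldehyde carbon C10 bears the oxygen O6. In the other reactant, N1 belongs to a five-membered ring bearing the acid group, and N1 is also bonded to C11 of a six-membered ring. C11 is double-bonded to C2, and the acid group holds H7 on O7. In the product, C10 is bonded to C2, O6 bears the former H7, N1 carries a positive formal charge and O7 a negative one. Two bonds form, C10-C2 and O6-H7, and one breaks, H7-O7. Three things remain open: how close the two carbons are at the saddle point, how stretched the bond to the proton is, and how high the barrier stands.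

The forecaster reasoned that C2 would attack C10 while O7 would deliver H7 to O6 in a compact cycle. It judged that a bare alkoxide would be too basic to develop, so H7 should be roughly shared between O7 and O6. The forecaster expected the C10-C2 contact to be fairly short. The forecaster thought that the substituents near C10 could keep the contact a little longer, but it judged the pull of the proton transfer to be the stronger. The forecaster assumed that strong attraction between acid and aldehyde would offset much of the intrinsic cost, and it thought that contact between the large partners would help too. It reasoned that the separated charges would keep the barrier positive.

How close are the two carbons? The optimised saddle point has C10-C2 of length 2.02 Å at the saddle point. The guess of 1.95 Å for C10-C2 lay 0.07 Å too short.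

How stretched is the bond that breaks? The calculation gives H7-O7 at 0.98 Å at the start of the path, then H7-O7 at 1.03 Å at the transition state. The forecast of 1.20 Å for H7-O7 turned out 0.17 Å too long.

Where, then, does the proton stand between its two oxygens? O6-H7 at the transition state, 1.51 Å, is longer than H7-O7, 1.03 Å. For comparison, the product has O6-H7 measuring 1.00 Å at the product end, beside C10-C2 measuring 1.57 Å in the path's last minimum.

How much bonding do these distances carry? GFN2-xTB yielded the bond orders, of Wiberg's kind. The saddle point has a C10-C2 bond order of 0.41 in the transition state, an O6-H7 bond order of 0.15 and an H7-O7 bond order of 0.68. What of the bonds around them? The enamine unit shows a C11-C2 bond order of 1.35 and an N1-C11 bond order of 1.36. The two remaining oxygen contacts show a C10-O6 bond order of 1.40 and an O7-C8 bond order of 1.23.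

That leaves the energy. The measure is gas-phase electronic energy, from the separated molecules, except where stated. Behind the coordinates and energies stands a neural network potential named OrbMol v2. How do the two sides of the step compare? They stand at a reaction energy of -5.5 kcal/mol between the separated, relaxed molecules of both sides. And how high is the saddle point? The calculation arrives at a barrier that comes to 13.2 kcal/mol. The blind forecast of 6.0 kcal/mol for the barrier lay 7.2 kcal/mol too low. The barrier belongs to a single initial conformer. The potential approximates ωB97M-V/def2-TZVPD. One shift fitted to DFT on related steps lowered the energy of the saddle point by three tenths of a kcal/mol.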